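The bonds we have to make in `[CH2:7]=[S+:8][O-:6].C/[CH:4]=[CH:5]\CO>>C[C@@H:4]1[O:6][S:8][CH2:7][C@@H:5]1CO` are C7-C5 and O6-C4. No pair of atoms comes apart, but C7-S8 drops to a single bond and C5-C4 drops to a single bond. Following the atoms round, we see the product close a five-membered ring of C4, O6, S8, C7 and C5, with the methyl group on C4 and the hydroxymethyl group on C5.

As drawn, from left to right, this step is a 1,3-dipolar cycloaddition of a sulfine (a thiocarbonyl oxide) to an alkene.

We locate the saddle point and the minima on both sides by optimising at B3LYP-D3(BJ)/def2-SVP in the gas phase. At that saddle point the reacting atoms form a ring of five atoms, and the shape is endo, with methyl as the reference group. Each other level we bring in is a single point on those geometries.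

So what does each level make of this one saddle point? How high is the barrier at each, and how far does it shift from the geometry's own level? Unless the sentence names something else, read every energy as electronic energy at B3LYP-D3(BJ)/def2-SVP in the gas phase and every barrier as measured from the separated molecules.

Let us walk along the names on the board, shifts first. We start with the name right beside our own: with B3LYP-D3(BJ)/def2-SVP as the reference, B3LYP/def2-SVP//B3LYP-D3(BJ)/def2-SVP gives a barrier, counted from the separated molecules, that is 8.1 kcal/mol higher, in electronic energy in the gas phase. Now we change the basis set in that name: with B3LYP-D3(BJ)/def2-SVP as the reference, B3LYP/6-31G(d)//B3LYP-D3(BJ)/def2-SVP gives a barrier, counted from the separated molecules, that is 8.3 kcal/mol higher, in electronic energy in the gas phase (this shift includes the effect of dropping the dispersion correction). Next we write a new functional into the name and keep the basis set of the geometry's own level: with B3LYP-D3(BJ)/def2-SVP as the reference, PBE0-D3(BJ)/def2-SVP//B3LYP-D3(BJ)/def2-SVP moves the barrier, counted from the separated molecules, by no more than 0.3 kcal/mol, in electronic energy in the gas phase: the two values count as about the same. Two names remain, each with its own functional and its own basis set. For the first of them, with B3LYP-D3(BJ)/def2-SVP as the reference, ωB97X-D/6-311+G(d,p)//B3LYP-D3(BJ)/def2-SVP gives a barrier, counted from the separated molecules, that is 6.2 kcal/mol higher, in electronic energy in the gas phase. For the second, with B3LYP-D3(BJ)/def2-SVP as the reference, ωB97M-V/def2-TZVP//B3LYP-D3(BJ)/def2-SVP gives a barrier, counted from the separated molecules, that is 9.5 kcal/mol higher, in electronic energy in the gas phase.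

Now the barriers themselves, name by name in the same order. Starting from the geometry's own level, the calculation gives a barrier of 7.3 kcal/mol in electronic energy above the separated molecules at B3LYP-D3(BJ)/def2-SVP in the gas phase. The name beside it carries a barrier of 15.4 kcal/mol in electronic energy above the separated molecules at B3LYP/def2-SVP//B3LYP-D3(BJ)/def2-SVP in the gas phase. With the changed basis set we write down a barrier of 15.6 kcal/mol in electronic energy above the separated molecules at B3LYP/6-31G(d)//B3LYP-D3(BJ)/def2-SVP in the gas phase. The new functional comes with a barrier of 7.0 kcal/mol in electronic energy above the separated molecules at PBE0-D3(BJ)/def2-SVP//B3LYP-D3(BJ)/def2-SVP in the gas phase. The next name on the board has a barrier of 13.5 kcal/mol in electronic energy above the separated molecules at ωB97X-D/6-311+G(d,p)//B3LYP-D3(BJ)/def2-SVP in the gas phase. The final name has a barrier of 16.8 kcal/mol in electronic energy above the separated molecules at ωB97M-V/def2-TZVP//B3LYP-D3(BJ)/def2-SVP in the gas phase.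

And what lies between the two ends of the step? We keep the order of names once more, and the geometry's own level yields a reaction energy of -47.6 kcal/mol in electronic energy between the separate, relaxed molecules of the two sides at B3LYP-D3(BJ)/def2-SVP in the gas phase. Beside it we write a reaction energy of -40.7 kcal/mol in electronic energy between the separate, relaxed molecules of the two sides at B3LYP/def2-SVP//B3LYP-D3(BJ)/def2-SVP in the gas phase. The changed basis set carries a reaction energy of -40.3 kcal/mol in electronic energy between the separate, relaxed molecules of the two sides at B3LYP/6-31G(d)//B3LYP-D3(BJ)/def2-SVP in the gas phase. The new functional comes with a reaction energy of -54.8 kcal/mol in electronic energy between the separate, relaxed molecules of the two sides at PBE0-D3(BJ)/def2-SVP//B3LYP-D3(BJ)/def2-SVP in the gas phase. The next name has a reaction energy of -47.5 kcal/mol in electronic energy between the separate, relaxed molecules of the two sides at ωB97X-D/6-311+G(d,p)//B3LYP-D3(BJ)/def2-SVP in the gas phase. The final name has a reaction energy of -39.5 kcal/mol in electronic energy between the separate, relaxed molecules of the two sides at ωB97M-V/def2-TZVP//B3LYP-D3(BJ)/def2-SVP in the gas phase.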